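Which bonds change between the labelled atoms of this step, what stands at those atoms, and what barrier does the step carry?

An azide group and a methyl ester group sit on neighbouring carbons of a pyridine ring in `COC(=O)c1ccc[n:5][c:9]1[N:4]=[N+:1]=[N-:3]>>COC(=O)c1ccc[n:5]2[c:9]1[n:4][n:1][n:3]2`: C9 carries the azide group through N4, and the ring carbon next to C9 carries the ester group. The step drawn here, read from left to right, is an azide-tetrazole ring closure. C9 is also bonded to the ring nitrogen N5, so only C9 separates N5 from the azide group. The azide chain runs from N4 through N1 to N3, with a formal positive charge on N1 and a formal negative charge on N3. N3 is the end of the chain and is bonded to N1 alone. N5 has two ring neighbours in the reactant, C9 and a carbon that carries a hydrogen, and it has no formal charge as drawn. The three ring carbons between the ester-bearing carbon and N5 each carry a hydrogen.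

One bond forms: N5-N3 closes between the end of the azide chain and the ring nitrogen. C9-N4, drawn as a single bond in the reactant, gains double-bond character, while N4-N1, drawn there as a double bond, loses double-bond character. N1-N3 is drawn as a double bond in the reactant and lies in the new ring. Reactant and product are isomers, with the same atoms on both sides.

The product carries a new five-membered ring, a tetrazole, fused to the six-membered ring. N5 now bears three ring bonds and stands at the fusion with C9, and N3 bears N1 and N5. The methyl ester group stays on its ring carbon, now beside the fused ring.

Geometries from B3LYP-D3(BJ)/def2-SVP; on them electronic energies in the gas phase, barriers from the reactant at its lowest located minimum. At B3LYP-D3(BJ)/def2-SVP this step's barrier is 20.5 kcal/mol, at B3LYP-D3(BJ)/def2-TZVP 20.4 kcal/mol: a move by -0.1 kcal/mol. The 355 steps of its class computed alike show -0.1 kcal/mol in the median for that change, eight of ten between -0.5 kcal/mol and +0.7 kcal/mol: this step lies inside that span. The class's median move, -0.1 kcal/mol, is small: what counts on a next step of this class computed alike is the allowance: the barrier at B3LYP-D3(BJ)/def2-SVP with the median added came within 0.8 kcal/mol of the barrier at B3LYP-D3(BJ)/def2-TZVP in eight of ten or more of these steps. Held against this step: the sum, 20.4 kcal/mol, lies 0.0 kcal/mol from the barrier at B3LYP-D3(BJ)/def2-TZVP, 20.4 kcal/mol: inside the allowance.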